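On seeing the two structures, the forecaster thought of a cycloaddition in which a four-carbon chain with two double bonds meets a single alkene. The drawn structures say what must happen. Partner A is `[CH2:5]=[CH:6][C:7](=[CH2:4])C(F)(F)F`, which bears C4, C5, C6 and C7, and partner B is `[CH2:1]=[CH:9]C(N)=O`, which bears C1 and C9. C4 and C5 are the methylene ends of the chain, C7 carries the trifluoromethyl group, and C9 carries the amide group. In the product `NC(=O)[C@H:9]1[CH2:5][CH:6]=[C:7](C(F)(F)F)[CH2:4][CH2:1]1` the new bonds C5-C9 and C4-C1 close a ring of six carbon atoms. C5-C6, C7-C4 and C9-C1 each drop to a single bond, while C6-C7 rises to a double bond.

The forecaster reasoned that the amide group pulls electron density out of its alkene and, mistakenly, that this is what lets the alkene react at all; unactivated alkenes also undergo such cycloadditions, though usually more slowly. It reasoned further that the trifluoromethyl group also pulls density, out of the four-carbon chain, and that the chain would therefore give up electrons less readily. A barrier raised above that of an unsubstituted chain was expected on these grounds, and the exo approach was expected to add a small amount to it. For the geometry, the forecaster argued that C9 is the substituted end of the alkene and should bond with some delay. The unsubstituted C1 was expected to meet C4 at closer range, so that the C4-C1 contact should be the tighter of the two and C5-C9 the more open one. The forecaster judged that both contacts would still stand beyond single-bond length and that the double bonds would be only partly rearranged. It concluded that the saddle point would be early.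

The optimised saddle point is a ring of six reacting atoms in the exo arrangement, with the amide carbonyl group s-cis to the reacting C9-C1 double bond, and the question at this ring is the separation of its two open ends. Between the chain end and the amide-bearing carbon the structure has a C5-C9 distance of 2.44 Å at the transition state. On that contact, the forecast of 2.50 Å for C5-C9 came out 0.06 Å too long, which counts as a hit. The other closing pair shows a C4-C1 distance of 2.11 Å. The forecast of 2.22 Å for C4-C1 came out 0.11 Å too long, which counts as a hit. At the far end of the path the ring bonds settle to a C5-C9 distance of 1.56 Å at the product end of the path and a C4-C1 distance of 1.54 Å.

How high the saddle point lies needs a convention: barriers are counted from the separated molecules; unless something else is named they are given in electronic energy, in the gas phase, at ωB97M-V/def2-TZVP//B3LYP-D3(BJ)/def2-SVP. The energy can be split into parts: the 17.4 kcal/mol of electronic energy to distort partner A, the 8.4 kcal/mol of electronic energy to distort partner B and the electronic interaction energy of -17.8 kcal/mol between them add up to the barrier of 8.0 kcal/mol in electronic energy above the separated molecules at B3LYP-D3(BJ)/def2-SVP in the gas phase. For the climb itself the calculation finds a barrier of 14.7 kcal/mol in electronic energy above the separated molecules at ωB97M-V/def2-TZVP//B3LYP-D3(BJ)/def2-SVP in the gas phase. For this height, the blind forecast of 22.0 kcal/mol for the barrier in electronic energy above the separated molecules at ωB97M-V/def2-TZVP//B3LYP-D3(BJ)/def2-SVP in the gas phase came out 7.3 kcal/mol too high. The ring closure ends with a reaction energy in electronic energy between the separate, relaxed molecules of the two sides at ωB97M-V/def2-TZVP//B3LYP-D3(BJ)/def2-SVP in the gas phase that comes to -50.6 kcal/mol.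

What remains is how much of the bonding change the saddle point already holds. Here charges are IAO charges and bond orders are Wiberg bond orders in the IAO basis, at B3LYP-D3(BJ)/def2-SVP. By this count C5-C9 has covered 28% of the way to its product bond order at the transition state, and C4-C1 has covered 42% of the way to its product bond order. Among the bonds of the old double-bond system, the structure has C5-C6 with a bond order of 1.59, C7-C4 with a bond order of 1.45 and C9-C1 with a bond order of 1.50. The bond that becomes the ring alkene appears as C6-C7 with a bond order of 1.31. On average the two forming bonds stand at 35% of their change in bond order. As to the place of the saddle point on the path, the blind forecast that the transition state would be early holds: the saddle point is early.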